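`[H]/N=[C:6](N(C)N)\[N:4]=[C:3](\C)[NH2:1]`

Which groups sit on the reacting atoms? C6 carries an imine nitrogen with one hydrogen and a second nitrogen that bears a methyl group and an amino group. C3 carries a methyl group and the amino nitrogen N1, which has two hydrogens. N4 has no hydrogen and links the two carbons, by a single bond to C6 and a double bond to C3. The reaction as drawn is `[H]/N=[C:6](N(C)N)\[N:4]=[C:3](\C)[NH2:1]>>[H]/N=[C:6](/N(C)N)[NH2:1].C[C:3]#[N:4]`. The steps of one class all share one pattern of changing bonds between the same elements; in this step a carbon-nitrogen bond forms, two carbon-nitrogen bonds break and a carbon-nitrogen double bond becomes a triple bond; the members are steps that start from one molecule, taken from a public data set and computed anew. The class takes in which changing bonds share an atom and leaves out all else in a structure; in size the members go up to 9 non-hydrogen atoms.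

Which atoms exchange partners? The reactant is one open chain, with N1 at one end of the stretch C6, N4, C3, N1. The C3-N1 bond breaks and the C6-N1 bond forms, and N1 passes from C3 to C6. The C6-N4 bond breaks in the same step, and the C3-N4 double bond becomes a triple bond. At the saddle point, C6, N4, C3 and N1 form a ring of four atoms.

What comes out of the step? The single molecule gives two. In the larger product, C6 bears N1 in the place of N4 and stands among three nitrogens. In the other, a nitrile, N4 is bound to C3 alone.

Barriers from the minimum at the reactant end of the path, in electronic energy, in the gas phase, on geometries optimised at B3LYP-D3(BJ)/def2-SVP. -1.0 kcal/mol: by so much this step's barrier moves from M06-2X/def2-TZVP, 78.8 kcal/mol, to ωB97M-V/def2-TZVP, 77.8 kcal/mol. Over 36 steps of the class, computed alike, that change has a median of -1.3 kcal/mol; its middle eight tenths run from -2.0 kcal/mol to -0.4 kcal/mol: this step lies inside that span. What carries over to a next step computed alike is the barrier at M06-2X/def2-TZVP plus the class's median, with an allowance of 0.9 kcal/mol, as an estimate of the barrier at ωB97M-V/def2-TZVP: in the class itself that held for eight of ten or more of the steps. This step's own barriers, 78.8 kcal/mol at M06-2X/def2-TZVP and 77.8 kcal/mol at ωB97M-V/def2-TZVP, differ by 1.0 kcal/mol; adding the median gives 77.5 kcal/mol and leaves 0.3 kcal/mol: within the allowance. This step is itself among the 36 steps counted.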